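Bonds to make and break in `[F:6][C:3][Cl:2].C[SiH:4](C)C>>C[Si:4](C)(C)[C@@H:3]([F:6])[Cl:2]`: C3-Si4 and C3-H4 are made, and Si4-H4 is broken. The step drawn here, read from left to right, is an insertion of a singlet carbene into the Si-H bond of a hydrosilane. On the left stand two separate molecules, each neutral as drawn and neither with a ring. The carbene `[F:6][C:3][Cl:2]` has its carbon, C3, bonded to two halogen atoms, F6 and Cl2, and to nothing else. The hydrosilane `C[SiH:4](C)C` has a silicon, Si4, bonded to three methyl groups and to one hydrogen, H4. On the right stands one molecule, `C[Si:4](C)(C)[C@@H:3]([F:6])[Cl:2]`, and every atom from the left side is found in it. H4 passes from Si4 to C3. The silicon, with its three methyl groups, now has C3 as its fourth partner, in the place that H4 held in the hydrosilane. In the product C3 carries four different partners, namely F6, Cl2, the former H4 and Si4, and it is drawn as a stereocentre with one definite configuration. Electronic energies in the gas phase are used throughout; one set of geometries, optimised at B3LYP-D3(BJ)/def2-SVP, serves both levels; by reaction energy is meant the difference between the separate, relaxed molecules of the two sides. The reaction energy of this step is -74.8 kcal/mol at B3LYP-D3(BJ)/def2-SVP, -72.3 kcal/mol at ωB97M-V/def2-TZVP: a shift of +2.5 kcal/mol. Over 39 counted steps of this class, the median shift is +2.9 kcal/mol and eight of ten fall between +1.6 kcal/mol and +3.8 kcal/mol; this step is among those counted and lies inside that span. Given a further step of the class, its reaction energy at B3LYP-D3(BJ)/def2-SVP plus 2.9 kcal/mol stands for the one at ωB97M-V/def2-TZVP, allowing 1.3 kcal/mol, that span's farthest reach from its median; such a margin covers the move from one level to the other and says nothing of the error left at the second. On this step: -74.8 kcal/mol plus 2.9 kcal/mol gives -71.9 kcal/mol; the calculation at ωB97M-V/def2-TZVP has -72.3 kcal/mol; the two values lie 0.4 kcal/mol apart, inside the margin.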